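`C[Si](C)(C)C/[CH:4]=[CH:6]/[CH2:5][Se@@:8](C)=[O:7]`

C4-O7 has to form and C5-Se8 has to break in this step, and both changes can be read off the drawn reaction: `C[Si](C)(C)C/[CH:4]=[CH:6]/[CH2:5][Se@@:8](C)=[O:7]>>C[Si](C)(C)C[C@H:4]([O:7][Se:8]C)[CH:6]=[CH2:5]`. As drawn, from left to right, this step is a [2,3]-sigmatropic rearrangement of an allylic sulfoxide or selenoxide (the Mislow-Evans type). On the left, C5 is a methylene carbon bonded to the selenium atom Se8, which also carries a methyl group and the oxygen atom O7. C5 is joined by a single bond to C6, and C6 by a double bond to C4. The silicon atom carries three methyl groups and one methylene group, and that methylene group links it to C4. C4 and O7 share no bond on the left. On the right, O7 is bonded to both C4 and Se8, while C5 and Se8 share no bond. Se8 keeps its methyl group, C4 keeps the silicon-bearing methylene group, and C6 and C5 make up a vinyl group. In the drawn structures C6-C5 rises to a double bond, C4-C6 drops to a single bond and Se8-O7 drops to a single bond. At the transition state the reacting atoms C4, C6, C5, Se8 and O7 form a ring of five atoms. The path runs in one stage.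

Following the step along its path takes bond orders and energies. The bond orders are of Wiberg's kind, in the IAO basis and the charges are IAO charges. Unless something else is named, barriers are counted from the minimum at the reactant end of the path and given in electronic energy, in the gas phase, at B3LYP-D3(BJ)/def2-SVP. The atoms to look at are C4 and O7, and C5 and Se8. In the calculation, 24% into the stretch of the path in which the bonds change, the electronic energy at B3LYP-D3(BJ)/def2-SVP in the gas phase stands at 7.2 kcal/mol above the minimum at the reactant end of the path; C4-O7 is 2.39 Å long (bond order 0.15), C5-Se8 is 2.34 Å long (0.57). Where along the path does the transition state lie? The transition state is reached at 49% of the stretch of the path in which the bonds change. How far have C4-O7 and C5-Se8 come in bond order at the transition state? The two forming and breaking bonds have made 44% of their change in bond order at the transition state, on average: by that measure (under 40% early, over 60% late) it is central; where it lies on the way, in per cent of the stretch, is another measure. How high is the climb? The climb comes out as a barrier of 9.7 kcal/mol in electronic energy above the minimum at the reactant end of the path at B3LYP-D3(BJ)/def2-SVP in the gas phase. Beside it stands a barrier of 17.3 kcal/mol in electronic energy above the minimum at the reactant end of the path at ωB97M-V/def2-TZVP//B3LYP-D3(BJ)/def2-SVP in the gas phase.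

Then the same atoms, C4 and O7, and C5 and Se8, come up once more: 99% into the stretch of the path in which the bonds change, the electronic energy at B3LYP-D3(BJ)/def2-SVP in the gas phase stands at 4.4 kcal/mol below the minimum at the reactant end of the path; C4-O7 is 1.48 Å long (bond order 0.87), C5-Se8 is 3.00 Å long (0.04). At 99% of that stretch the path is not yet at its end: the energy there lies 8.7 kcal/mol above the minimum at the product end of the path. For the step as a whole, the calculation gives a reaction energy that comes to -13.1 kcal/mol in electronic energy between the minima at the two ends of the path at B3LYP-D3(BJ)/def2-SVP in the gas phase.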